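The two partners are `C/[CH:3]=[NH+:5]\[O-:8]` and `C[N:6]=[C:2]=O`, and the product is `C[N:6]1[O:8][NH:5][CH:3](C)[C:2]1=O`. As drawn, C3 carries a methyl group and one hydrogen and is doubly bonded to N5. N5 bears a hydrogen and a formal positive charge, and its other neighbour is O8, which bears the formal negative charge. In the second partner, C2 stands between N6 and a terminal oxygen, doubly bonded to each, and N6 carries a methyl group. The product is a five-membered ring. Going round it, one meets N6, O8, N5, C3 and C2, and the carbonyl oxygen stays outside the ring on C2.

Two new bonds are needed to close this ring. C3-C2 forms, and N6-O8 forms. Within the partners, C3-N5 drops to a single bond and N6-C2 drops to a single bond. The formal charges on N5 and O8 are gone in the product as drawn.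

The drawn structures leave several things open. Where on the path does the transition state lie? How far has each of the two new bonds come at that place? Do the two new bonds change in one motion or one after the other? How high is the barrier?

Two conventions are needed for what comes next. Throughout, bond orders are Wiberg bond orders in the IAO basis and charges are IAO charges. As for the energies, what follows is electronic energy at B3LYP-D3(BJ)/def2-SVP in the gas phase wherever nothing else is named, with each barrier counted from the complex of the two partners.

The natural place to begin is the reactant end of the stretch, where the thing to look at is the separation of C3 from C2 and of N6 from O8. In the calculation, at 1% of the stretch of the path in which the bonds change the electronic energy at B3LYP-D3(BJ)/def2-SVP in the gas phase is 22.0 kcal/mol above the complex of the two partners, with C3-C2 at 2.39 Å (bond order 0.08), N6-O8 at 2.59 Å (0.02).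

The next thing to look at is the top of the profile, again with attention to the two contacts that close the ring and to the bond order each has there. On the computed path, at 47% of that stretch the energy is 41.4 kcal/mol, with C3-C2 at 1.72 Å (bond order 0.66), N6-O8 at 2.25 Å (0.26). This top of the profile is the saddle point itself: the transition state comes at 47% of the stretch of the path in which the bonds change.

The height of the profile is the remaining quantity, and it is available from two treatments of the same geometries. The path's own treatment yields a barrier of 41.4 kcal/mol in electronic energy above the complex of the two partners at B3LYP-D3(BJ)/def2-SVP in the gas phase. A single-point evaluation on those geometries gives a barrier of 46.2 kcal/mol in electronic energy above the complex of the two partners at ωB97M-V/def2-TZVP//B3LYP-D3(BJ)/def2-SVP in the gas phase.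

What remains is the question of sequence for the two ring-closing bonds, which the calculation settles from the bond orders over the whole stretch: along the path C3-C2 changes before N6-O8.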